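Which bonds are made and broken, and between which labelled atoms, in `CC[C@@H:8](C(C)(C)C)[C:6](=O)[CH:7]=[N+:4]=[N-:5]>>CC[C@@H:8](C(C)(C)C)[CH:7]=[C:6]=O.[N:4]#[N:5]`? As drawn, from left to right, this step is a Wolff rearrangement.

C8-C7 has to be made, and C8-C6 and C7-N4 have to be broken. In the same step C6-C7 rises to a double bond, and N4-N5 rises from a double to a triple bond.

The reactant is a single neutral molecule, an alpha-diazo ketone. C6 is its carbonyl carbon: it bears the oxygen and is bonded to both C8 and C7. C7 is the diazo carbon, and it bears one hydrogen, C6 and N4. The diazo unit runs from C7 through N4 to N5, with a formal positive charge on N4 and a formal negative charge on N5. C8 is a saturated carbon with four different substituents: one hydrogen, an ethyl group, a tert-butyl group and C6. The ethyl and tert-butyl groups stay on C8 as drawn, each hydrogen stays on its carbon, and the oxygen stays on C6.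

Two molecules stand on the right. One is dinitrogen, made of N4 and N5, and it carries no formal charges. The other is a ketene: C7 now bears the hydrogen, C8 and the doubly bonded C6, and C6 bears C7 and the oxygen alone. The stereo mark at C8 is the same on both sides as drawn, with C7 in the place of C6.

The geometries come from B3LYP-D3(BJ)/def2-SVP; the barriers, electronic energies in the gas phase, count from the reactant at its lowest located minimum. Between B3LYP/def2-SVP and B3LYP-D3(BJ)/def2-SVP this step's barrier moves by -0.1 kcal/mol: from 42.7 kcal/mol to 42.6 kcal/mol. Over 97 steps of the class, computed alike, that change has a median of 0.0 kcal/mol; its middle eight tenths run from -0.7 kcal/mol to +0.8 kcal/mol: this step lies inside that span. A small median move, 0.0 kcal/mol: on a next step of this class computed alike allow for 0.8 kcal/mol around the barrier at B3LYP/def2-SVP with the median added: so near the sum came to the barrier at B3LYP-D3(BJ)/def2-SVP in eight of ten or more of these steps. Tried on this step: 42.7 kcal/mol expected, 42.6 kcal/mol found at B3LYP-D3(BJ)/def2-SVP: off by 0.1 kcal/mol, inside the allowance. B3LYP-D3(BJ)/def2-SVP puts this step's barrier too high: on the same geometries ωB97M-V/def2-TZVP gives 32.8 kcal/mol.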